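Look at the reaction as drawn, and start with what sits on the reacting atoms: `COC(=O)C[C:7]#[N+:8][S-:1].C[C:9]#[C:5]C=O>>COC(=O)C[c:7]1[n:8][s:1][c:9](C)[c:5]1C=O`. What do you see in the left-hand partner? `COC(=O)C[C:7]#[N+:8][S-:1]` has a chain of three atoms, C7, N8 and S1. C7 is triply bonded to N8, N8 carries a formal plus charge, and S1, at the end of the chain, carries a formal minus charge. On C7 sits a methylene group, and that methylene group carries a methyl ester. The ester group therefore stands one atom away from the reacting carbon, not on it.

Now the other partner, `C[C:9]#[C:5]C=O`. Its reacting atoms are the two alkyne carbons, C9 and C5. C9 bears a methyl group, and C5 bears an aldehyde group. Which atoms of the two partners meet? Read that off the product, `COC(=O)C[c:7]1[n:8][s:1][c:9](C)[c:5]1C=O`. There C7 is bonded to C5, and S1 is bonded to C9.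

As drawn, from left to right, this step is a 1,3-dipolar cycloaddition of a nitrile sulfide to an alkyne.

Let us go through the bonds. Two bonds form in this step: C7-C5 and S1-C9. C7-C5 joins the carbon that carries the ester-bearing methylene group to the carbon that carries the aldehyde group. S1-C9 joins the sulfur end of the chain to the carbon that carries the methyl group. Does anything leave? No: every atom of both partners is found in the product, and no bond breaks as drawn. And what becomes of the two triple bonds? C7-N8 is drawn triple on the left and is a ring bond on the right, and C5-C9 likewise.

The product is an isothiazole, a five-membered ring of one sulfur, one nitrogen and three carbons, drawn with no formal charges. Walk round it and you meet C7, N8, S1, C9 and C5, then C7 again. Where do the groups end up? The methylene group with its ester stands on C7, the aldehyde group on C5 and the methyl group on C9. The aldehyde group thus has a substituted ring carbon on either side of it, while N8 and S1 carry no substituent.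

At B3LYP-D3(BJ)/def2-SVP in the gas phase: electronic energies, counted from the complex of the two partners; a bond's progress is the share made of its change in Wiberg bond order between the path's two ends. This step's barrier is 13.0 kcal/mol and its reaction energy -73.6 kcal/mol. The saddle point in numbers: C7-C5 2.37 Å (bond order 0.19) and S1-C9 2.60 Å (bond order 0.28). There the two forming bonds have come 20% of their way on the mean; in its class, 205 steps computed alike, the median is 18% and eight of ten lie between 16% and 20%: this step lies at the upper edge of that span, within a point of its end. Halved at the median of their reaction energies, -75.4 kcal/mol, these steps show a median of 17% at the saddle points of the more downhill half and of 19% in the other half: in this class the bonds have come less far at the saddle points of the more downhill steps; this step is of the less downhill half. Its class beside two others computed alike, in the order of their median reaction energies; each gives that median and the median of how far the bonds have come at the saddle points: this step's own class, 205 steps: -75.4 kcal/mol, 18%; 66 steps of the kind a transfer of two hydrogens from formic acid to a carbonyl group, drawn as one step: -17.7 kcal/mol, 42%; 58 steps of the kind a 1,5-electrocyclisation of a vinyldiazo compound to a 3H-pyrazole: -2.4 kcal/mol, 41%. On a next step of this step's class allow for 2 points to either side of the class's median: eight of ten or more of its steps lie within that; less far the more downhill that next step is. B3LYP-D3(BJ)/def2-SVP puts this step's reaction energy too high: on the same geometries ωB97M-V/def2-TZVP gives -82.0 kcal/mol. At ωB97M-V/def2-TZVP the median reaction energy for this step's class would be about -83 kcal/mol in place of -75.4 kcal/mol. At ωB97M-V/def2-TZVP the median reaction energy for the 1,5-electrocyclisation of a vinyldiazo compound to a 3H-pyrazole would be about -9 kcal/mol in place of -2.4 kcal/mol.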